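Let us begin with the drawing on the board, `C[C:7]1=[CH:1][C@@H:6](C)[S:5](=O)(=O)[CH2:4]1`. The ring has five atoms, and one of them is a sulfur bearing two oxygens. S5 is bonded to C4 and to C6. C4 is a plain methylene with two hydrogens. C6 carries a methyl group and one hydrogen, and it is a stereocentre. Across the ring, C7 carries a second methyl group, and C1, with its one hydrogen, is joined to C7 by the ring's double bond and to C6 by a single bond. We also draw the other hand of this ring, `C[C:7]1=[CH:1][C@H:6](C)[S:5](=O)(=O)[CH2:4]1`, which differs at C6 alone.

What must happen is plain from the two sides of each reaction. We write them out: `C[C:7]1=[CH:1][C@@H:6](C)[S:5](=O)(=O)[CH2:4]1>>C[C:7](/[CH:1]=[CH:6]/C)=[CH2:4].O=[S:5]=O` for the E-alkene path and `C[C:7]1=[CH:1][C@H:6](C)[S:5](=O)(=O)[CH2:4]1>>C[C:7](/[CH:1]=[CH:6]\C)=[CH2:4].O=[S:5]=O` for the Z-alkene path. The starting rings are drawn as mirror images, but the hand is arbitrary: either enantiomer can take either path. On each path C6-S5 breaks, C4-S5 breaks, C6-C1 rises to a double bond, C7-C4 rises to a double bond, and C1-C7 drops to a single bond. Sulfur dioxide, `O=S=O`, leaves on both paths. The bonds are the same, and what differs is the diene left behind: the E-alkene `C=C(C)/C=C/C` on one path, the Z-alkene `C=C(C)/C=C\C` on the other.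

What could we say from the structures alone? The forecaster reasoned that C4, with its two hydrogens, would bring no preference of its own. It reasoned that the choice would lie at C6, between a methyl group turning outward toward the E-alkene and one turning inward toward the Z-alkene. The forecaster expected the inward turn to be costly, with the methyl group pushed toward a hydrogen on C4 and toward the departing sulfur dioxide. An outward turn would send the methyl group into open space. The forecaster expected that the E-alkene path would have the lower barrier by a clear margin.

What follows is electronic energy at ωB97M-V/def2-TZVP on geometries from B3LYP-D3(BJ)/def2-SVP in the gas phase wherever nothing else is named, with each barrier counted from the reactant at its lowest located minimum. Now the two barriers side by side: the blind forecast that the E-alkene path would have the lower barrier holds: the barrier in electronic energy above the reactant at its lowest located minimum at ωB97M-V/def2-TZVP//B3LYP-D3(BJ)/def2-SVP in the gas phase on the E-alkene path, 33.1 kcal/mol, is lower than that on the Z-alkene path, 38.9 kcal/mol. The blind forecast of 3.5 kcal/mol for the gap by which the E-alkene path would lie below the other, both barriers taken in electronic energy above the reactant at its lowest located minimum at ωB97M-V/def2-TZVP//B3LYP-D3(BJ)/def2-SVP in the gas phase, came out 2.3 kcal/mol too small.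

Setting the paths against each other in the calculation, the E-alkene path is favoured over the Z-alkene path, of the paths computed, and the barrier in electronic energy above the reactant at its lowest located minimum at ωB97M-V/def2-TZVP//B3LYP-D3(BJ)/def2-SVP in the gas phase of the E-alkene path lies 5.8 kcal/mol below that of the Z-alkene path. Another pair of barriers goes on the board: the barrier in electronic energy above the reactant at its lowest located minimum at B3LYP-D3(BJ)/def2-SVP in the gas phase on the Z-alkene path, 24.2 kcal/mol, is higher than that on the E-alkene path, 19.8 kcal/mol. We also write down the energies of the separated products: the reaction energy in electronic energy between the separate, relaxed molecules of the two sides at ωB97M-V/def2-TZVP//B3LYP-D3(BJ)/def2-SVP in the gas phase on the E-alkene path, 17.9 kcal/mol, is lower than that on the Z-alkene path, 22.3 kcal/mol.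

Now we walk each path to its saddle point, where our questions concern the two bonds to sulfur. Bond orders are Wiberg bond orders in the IAO basis, at B3LYP-D3(BJ)/def2-SVP. On the E-alkene path the optimised structure has C6-S5 at 2.47 Å and C4-S5 at 2.12 Å at the E-alkene transition state. Reading the bond orders of this structure, at the E-alkene transition state, C4-S5 is less advanced than C6-S5. The Z-alkene path comes to a saddle point with C6-S5 at 2.49 Å and C4-S5 at 2.23 Å at the Z-alkene transition state. As for placement along each path, the transition state is central in both paths.

We set the two structures side by side, one question at a time. How far have the two breaking bonds come overall? The mean share of their change in bond order that the two breaking bonds have made at the E-alkene transition state, 52%, is smaller than that at the Z-alkene transition state, 58%. How evenly do they move? The synchronicity at the E-alkene transition state, 0.79, is smaller than that at the Z-alkene transition state, 0.87. Then the lengths, taking C6-S5 alone: C6-S5 at the Z-alkene transition state, 2.49 Å, and that bond at the E-alkene transition state, 2.47 Å, are about the same. The other bond to sulfur is next: C4-S5 at the E-alkene transition state, 2.12 Å, is shorter than that bond at the Z-alkene transition state, 2.23 Å.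

Does the C4-S5 distance at the transition state go along with the barrier in this pair?

In this pair the lower barrier in electronic energy above the reactant at its lowest located minimum at ωB97M-V/def2-TZVP//B3LYP-D3(BJ)/def2-SVP in the gas phase goes with the shorter C4-S5 distance at the transition state.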